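In the reaction `C1CC([C:8]#[N+:5][S-:7])C1.FC(F)(F)[C:6]#[CH:4]>>FC(F)(F)[c:6]1[s:7][n:5][c:8](C2CCC2)[cH:4]1`, a cyclobutyl group sits on C8 and a trifluoromethyl group sits on C6. The cyclobutyl group is a four-membered ring of carbon atoms, attached to C8 through one of its ring carbons. The trifluoromethyl group has three fluorine atoms on one carbon, and that carbon is bonded to C6. C8 belongs to a chain of three atoms, C8, N5 and S7, drawn with a triple bond between C8 and N5, a formal positive charge on N5 and a formal negative charge on S7. The other partner is a terminal alkyne: C6 and C4 are joined by a triple bond, and C4 bears one hydrogen and no other group.

The two ends of the chain are C8 and S7, and the product as drawn pairs them with the two alkyne carbons. C8-C4 forms and S7-C6 forms, so two new bonds close a ring. That ring in the product has five members: S7, N5, C8, C4 and C6. The nitrogen-sulfur link of the chain stays in place, and the hydrogen stays on C4. The trifluoromethyl group ends up on the ring carbon next to S7, and the cyclobutyl group on the ring carbon next to N5. Every atom of both partners appears in the product, and nothing leaves. The drawn structures settle which atoms end up bonded, but they leave open how high the barrier to this ring closure stands.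

Each number in a solvent rests on single points at the gas-phase geometries, in electronic energy at B3LYP-D3(BJ)/def2-SVP, and is set against the gas phase; the barrier is counted from the complex of the two partners; up to 0.5 kcal/mol counts as about the same. The calculation finds a barrier of 6.8 kcal/mol in the gas phase. With the conductor-like model, acetonitrile raises the barrier by 2.2 kcal/mol; toluene raises it by 1.1 kcal/mol. With SMD, acetonitrile raises the barrier by 2.2 kcal/mol; toluene raises it by 1.2 kcal/mol. The conductor-like model and SMD lie within 0.5 kcal/mol of each other in the barrier, for each solvent. Charges are IAO charges. The labelled atoms as drawn are C8, N5 and S7 of the chain and C4 and C6 of the alkyne: C8-C4 and S7-C6 are the new bonds, and C8-N5 and C4-C6 are the triple bonds of the partners that become bonds of the ring. Signs aside, the labelled atoms bear about as much charge at the transition state as at the reactant end of the path. Of every 100 steps computed alike whose labelled atoms bear about as much charge, signs aside, at the transition state, acetonitrile in the conductor-like model lowers the barrier in 48, leaves it about the same in 35 and raises it in 17: this step is one of the 17 with the higher barrier; in SMD acetonitrile raises this step's barrier.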